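A: Begin with what the forecaster could see. It had the drawn structures, the list of bonds that change, the level and the medium. It had no number from the calculation.

B: And the structures themselves?

A: The reactant is `C[C:3](=O)[CH:5](CN)[CH3:2]`, a ketone whose carbonyl carbon C3 is bonded to C5. C5 bears an aminomethyl group and the methyl carbon C2, and H2 sits on C2. The products are `C[CH:3]=O` and `NC[CH:5]=[CH2:2]`.

B: Read the changes off for me.

A: C2-H2 breaks and C5-C3 breaks. C3-H2 forms. C5-C2 rises to a double bond. The reacting atoms H2, C2, C5 and C3 form a ring of four atoms at the transition state.

B: How did the reasoning on the barrier go?

A: The forecaster reasoned that a hydrogen could not bridge its old and its new carbon comfortably in a ring of four. It thought that C3 would have to accept H2 while its bond to C5 was still partly present. The forecaster saw no route through a ring of six and expected a barrier above the range of ordinary pericyclic steps. The aminomethyl group and the methyl group on C3 were, in the forecaster's view, bystanders.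

B: What about the geometry?

A: The forecaster expected C5-C3 to be considerably stretched at the saddle point. It expected C3-H2 to stand somewhat beyond a normal bond to hydrogen. The position of the transition state was guessed as central.

B: Then on to the optimised structures. Where does the migrating hydrogen sit?

A: It starts with C2-H2 measuring 1.10 Å at the reactant end of the path. The saddle point has C2-H2 measuring 1.54 Å at the transition state and C3-H2 measuring 1.27 Å.

B: The verdict on that new bond?

A: The forecast of 1.45 Å for C3-H2 is 0.18 Å longer than the calculated value.

B: Now the carbon-carbon bond that has to go.

A: The ketone begins with C5-C3 measuring 1.53 Å at the reactant end of the path, and the saddle point shows C5-C3 measuring 1.86 Å at the transition state. On this length, the forecast of 2.15 Å for C5-C3 is 0.29 Å longer than the calculated value.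

B: Lengths are one measure. How far has each bond come by bond order?

A: A definition is needed here: by bond order is meant the Wiberg bond order in the IAO basis, by charge the IAO charge, at B3LYP-D3(BJ)/def2-SVP. By that count, C2-H2 has covered 71% of the way to its product bond order at the transition state, and C3-H2 has covered 62% of the way to its product bond order.

B: And C5-C3?

A: C5-C3 has covered 44% of the way to its product bond order. The bond between the two future alkene carbons appears as C5-C2 with a bond order of 1.22.

B: What does the average say?

A: On average the three forming and breaking bonds stand at 59% of their change in bond order. Beside it the calculation finds a synchronicity of 0.87 at the transition state, and the path runs in one stage.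

B: That brings us to the position of the saddle point along the path.

A: The blind forecast that the transition state would be central holds: the transition state is central.

B: Energies are left. State the convention.

A: It applies to everything that remains: unless something else is named, an energy here is an electronic energy at ωB97M-V/def2-TZVP on geometries from B3LYP-D3(BJ)/def2-SVP in the gas phase, and a barrier is counted from the minimum at the reactant end of the path. The two ends of the path are separated by a reaction energy in electronic energy between the minima at the two ends of the path at ωB97M-V/def2-TZVP//B3LYP-D3(BJ)/def2-SVP in the gas phase that comes to 27.2 kcal/mol.

B: How high is the climb to the ring of four?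

A: Keeping the structures of the saddle point and of the minima on both sides as B3LYP-D3(BJ)/def2-SVP gave them, the barrier in electronic energy above the minimum at the reactant end of the path in the gas phase is 83.2 kcal/mol at B3LYP-D3(BJ)/def2-SVP, 84.0 kcal/mol at M06-2X/def2-TZVP and 84.9 kcal/mol at ωB97M-V/def2-TZVP.

B: So, as to the height?

A: The blind forecast of 75.0 kcal/mol for the barrier in electronic energy above the minimum at the reactant end of the path at ωB97M-V/def2-TZVP//B3LYP-D3(BJ)/def2-SVP in the gas phase lies 9.9 kcal/mol under the calculated value.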